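What could the forecaster go on? It saw the structures, the bonds that change, the level and the medium. It saw no number of the calculation, neither an energy nor a distance. The step in front of it is `CC[S:6][O:5][CH2:9][C:1]#[C:2]C1OCCO1>>CC[S@@:6](=[O:5])[C:2](C1OCCO1)=[C:1]=[CH2:9]`.

The step drawn here, read from left to right, is a [2,3]-sigmatropic rearrangement of a propargylic sulfenate to an allenyl sulfoxide.

What can be read from the drawing alone? On the left, an ethyl group stands on S6, S6 is bonded to O5, O5 to the methylene carbon C9, and C9 to C1. C1 and C2 share the triple bond, and C2 carries the dioxolane, a ring of five atoms with two oxygens in it. On the right, S6 is bonded to C2 and O5 is doubly bonded to S6, while C2, C1 and C9 make up the allene. The ethyl group and the dioxolane come through unchanged. So C2-S6 forms and C9-O5 breaks. C1-C9 gains double-bond character, O5-S6 rises to a double bond, and C2-C1 is drawn triple on the left and double on the right. At the transition state the reacting atoms S6, O5, C9, C1 and C2 form a ring of five atoms.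

The drawing says nothing about heights or distances, and for those there was only reasoning. The forecaster reasoned that a weak sulfur-oxygen single bond would give way to a strong sulfur-oxygen double bond and a new carbon-sulfur bond. It concluded that the step should be strongly downhill. The forecaster argued that such a step should have a transition state resembling the reactant, so that state was expected to be early. The forecaster expected C2-S6 to be still long at that point, and C9-O5 should be stretched only moderately from a normal single bond. The forecaster reasoned that a tight cyclic transition state would cost some entropy, and it guessed a value for the barrier on that footing.

Three things now have to be checked: the two lengths, the position of the transition state, and the barrier. A single length has nothing to be read against, so the ends of the path must come in too.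

Take the forming bond. It ends at C2-S6 measuring 1.85 Å at the product end of the path. The saddle point shows C2-S6 measuring 2.02 Å at the transition state. The forecast of 2.45 Å for C2-S6 is 0.43 Å longer than the calculated value.

Now the breaking bond. It starts from C9-O5 measuring 1.43 Å at the reactant end of the path. The saddle point shows C9-O5 measuring 1.75 Å at the transition state. The forecast of 1.95 Å for C9-O5 is 0.20 Å longer than the calculated value.

Do two lengths settle how far the reaction has gone? A scale for the progress of each bond is still needed, and bond orders supply one: charges are IAO charges and bond orders are Wiberg bond orders in the IAO basis, at B3LYP-D3(BJ)/def2-SVP. The forming bond has a C2-S6 bond order of 0.62 at the transition state, and C2-S6 stands at 79% of its change in bond order. The breaking bond has a C9-O5 bond order of 0.57, and C9-O5 stands at 41% of its change in bond order. On average the two forming and breaking bonds stand at 60% of their change in bond order, with a synchronicity of 0.68 at the transition state. The blind forecast that the transition state would be early does not hold: the transition state is central.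

Is this one event on the path, or several? The path has a single stage. Within that stage, along the path C2-S6 changes before C9-O5, and at the transition state, C9-O5 is less advanced than C2-S6. What moves at the saddle point itself? The optimised structure has a single imaginary frequency of 312i cm-1. In that motion, C9-O5 makes up 97% of the stretching of the two forming and breaking bonds in the imaginary mode, and C2-S6 makes up 3% of the stretching of the two forming and breaking bonds in the imaginary mode.

What of the other bonds in the ring? The saddle point has a C1-C9 bond order of 1.37 at the transition state, an O5-S6 bond order of 1.06 and a C2-C1 bond order of 2.09.

And where does the charge go? Each atom has to be compared with itself at the start. The reactant has a charge of 0.30 e on S6 at the reactant end of the path, and the saddle point has a charge of 0.79 e on S6 at the transition state. For the oxygen the pair is a charge of -0.50 e on O5 at the reactant end of the path and a charge of -0.64 e on O5 at the transition state. The carbon that takes the sulfur has a charge of -0.08 e on C2 at the reactant end of the path and then a charge of -0.15 e on C2 at the transition state. The carbon that lets go of the oxygen has a charge of -0.05 e on C9 at the reactant end of the path and then a charge of -0.10 e on C9 at the transition state.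

That leaves the energy, and its terms must be fixed first: here the level is ωB97M-V/def2-TZVP//B3LYP-D3(BJ)/def2-SVP in the gas phase, energies are told in free energy (harmonic, 1 M) and a barrier is measured from the minimum at the reactant end of the path, save where something else is named. The balance of the whole step is a reaction energy that comes to -7.9 kcal/mol in free energy (harmonic, 1 M) between the minima at the two ends of the path at ωB97M-V/def2-TZVP//B3LYP-D3(BJ)/def2-SVP in the gas phase. On the way there, the reactant has to clear a 13.2 kcal/mol barrier in free energy (harmonic, 1 M) above the minimum at the reactant end of the path at ωB97M-V/def2-TZVP//B3LYP-D3(BJ)/def2-SVP in the gas phase. The blind forecast of 17.0 kcal/mol for the barrier in free energy (harmonic, 1 M) above the minimum at the reactant end of the path at ωB97M-V/def2-TZVP//B3LYP-D3(BJ)/def2-SVP in the gas phase lies 3.8 kcal/mol over the calculated value.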